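Look first at the groups around the reacting atoms in `CN(C)C(=O)[C:8]1=[CH:4][CH2:6]N(C)[CH2:5]1>>CN(C)C(=O)[c:8]1[cH:4][cH:6]n(C)[cH:5]1.[H][H]`. The ring has five atoms, and its nitrogen carries a methyl group. C5 and C6 both sit on that nitrogen, and each of them holds two hydrogens, of which H5 on C5 and H6 on C6 are the ones involved in the change. C5 has C8 as its other ring neighbour, and C8 carries the dimethylamide group and a double bond to C4. C6 has C4 as its other ring neighbour, a carbon with one hydrogen. So the dimethylamide group sits on the neighbour of C5, while the neighbour of C6 bears only hydrogen.

From left to right, H6-C6 and C5-H5 break and H6-H5 forms, so the two named hydrogens leave as dihydrogen. C6-C4 and C8-C5 rise to double bonds, and C4-C8 drops to a single bond. The step drawn here, read from left to right, is a loss of dihydrogen from a five-membered ring (a 1,4-elimination across the ring).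

The saddle point and the minima on both sides were optimised at B3LYP-D3(BJ)/def2-SVP, and every other level here is a single point on those structures. How high does the saddle point lie above the reactant? And how far does that number differ when other levels are applied to the same structures? Barriers are counted from the reactant at its lowest located minimum; unless something else is named they are given in electronic energy, in the gas phase, at B3LYP-D3(BJ)/def2-SVP.

Take the shifts first, one level at a time. Going from B3LYP-D3(BJ)/def2-SVP to B3LYP/6-31G(d)//B3LYP-D3(BJ)/def2-SVP, in electronic energy in the gas phase, raises the barrier, counted from the reactant at its lowest located minimum, by 4.6 kcal/mol. A second level on the same structures is next. Going from B3LYP-D3(BJ)/def2-SVP to M06-2X/6-311+G(d,p)//B3LYP-D3(BJ)/def2-SVP, in electronic energy in the gas phase, raises the barrier, counted from the reactant at its lowest located minimum, by 3.5 kcal/mol. What does a third level do? Going from B3LYP-D3(BJ)/def2-SVP to PBE0-D3(BJ)/def2-TZVP//B3LYP-D3(BJ)/def2-SVP, in electronic energy in the gas phase, moves the barrier, counted from the reactant at its lowest located minimum, by 0.6 kcal/mol, which counts as about the same. That leaves the last level. Going from B3LYP-D3(BJ)/def2-SVP to ωB97M-V/def2-TZVP//B3LYP-D3(BJ)/def2-SVP, in electronic energy in the gas phase, raises the barrier, counted from the reactant at its lowest located minimum, by 2.5 kcal/mol.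

Now the barriers themselves, in the same order of levels. Keeping the structures of the saddle point and of the minima on both sides as B3LYP-D3(BJ)/def2-SVP gave them, the barrier in electronic energy above the reactant at its lowest located minimum in the gas phase is 44.7 kcal/mol at B3LYP-D3(BJ)/def2-SVP, 49.3 kcal/mol at B3LYP/6-31G(d), 48.2 kcal/mol at M06-2X/6-311+G(d,p), 44.1 kcal/mol at PBE0-D3(BJ)/def2-TZVP and 47.2 kcal/mol at ωB97M-V/def2-TZVP.

The reaction energy runs through the same levels, with the ring of the reactant on the left and the new ring plus dihydrogen on the right. Here the calculation has a reaction energy in electronic energy between the separate, relaxed molecules of the two sides at B3LYP-D3(BJ)/def2-SVP in the gas phase that comes to 3.4 kcal/mol. Next in the same order stands a reaction energy in electronic energy between the separate, relaxed molecules of the two sides at B3LYP/6-31G(d)//B3LYP-D3(BJ)/def2-SVP in the gas phase that comes to 3.8 kcal/mol. Then comes a reaction energy in electronic energy between the separate, relaxed molecules of the two sides at M06-2X/6-311+G(d,p)//B3LYP-D3(BJ)/def2-SVP in the gas phase that comes to 4.0 kcal/mol. The run continues with a reaction energy in electronic energy between the separate, relaxed molecules of the two sides at PBE0-D3(BJ)/def2-TZVP//B3LYP-D3(BJ)/def2-SVP in the gas phase that comes to 5.6 kcal/mol. Closing it is a reaction energy in electronic energy between the separate, relaxed molecules of the two sides at ωB97M-V/def2-TZVP//B3LYP-D3(BJ)/def2-SVP in the gas phase that comes to 5.0 kcal/mol.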